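Take the forecaster's seat first. It had the drawn structures, the bonds that change, the level, the medium and the question, and it had nothing from the calculation: no energy, no length, no bond order. What do you see if you stand where it stood? The reaction as drawn is `[CH3:8][NH:2][NH2:1].[H]/[N:4]=[CH:5]/CC>>[NH:2]=[CH2:8].CC[CH:5]([NH2:4])[NH2:1]`. Partner A is `[H]/[N:4]=[CH:5]/CC`, which bears N4 and C5, and partner B is `[CH3:8][NH:2][NH2:1]`, which bears N1, N2, C8 and H8.

Read the labels along partner B. C8 is the methyl carbon and carries H8, C8 is bonded to N2, N2 is bonded to N1, and N1 is the terminal nitrogen. In partner A, N4 is double-bonded to C5, and C5 carries the ethyl group. What has to happen? Two bonds form, C5-N1 and N4-H8, and two break, C8-H8 and N2-N1. C5-N4 drops to a single bond, and C8-N2 rises to a double bond. Go round the atoms C5, N1, N2, C8, H8 and N4, and you have the ring of six atoms that the reacting atoms form at the transition state.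

How did the forecaster reason from there? It reasoned that the weak nitrogen-nitrogen bond would make the step possible. It mistook the methyl carbon, which is α to nitrogen, for an unactivated one, and expected the pull on a hydrogen of that carbon to be costly. The forecaster judged that this cost should demand a high barrier for a thermal step of this kind. The forecaster pictured H8 roughly midway between C8 and N4, with both partial bonds stretched to a similar length. The forecaster expected a strong nitrogen-hydrogen bond and a carbon-nitrogen bond to outweigh the two lost bonds, and it reasoned that this would keep the transition state from coming late. The forecaster concluded that the transition state should sit centrally along the path.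

Now open the calculation and begin with H8, the atom in transit. On the carbon side the optimised structures have a C8-H8 distance of 1.11 Å at the reactant end of the path and a C8-H8 distance of 1.58 Å at the transition state. The forecast of 1.36 Å for C8-H8 came out 0.22 Å too short. What about the nitrogen side? There you find an N4-H8 distance of 1.02 Å at the product end of the path and an N4-H8 distance of 1.20 Å at the transition state. The forecast of 1.34 Å for N4-H8 came out 0.14 Å too long.

What does the motion across the saddle point look like? The transition state has a single imaginary frequency of 1006i cm-1. Of the stretching of the four forming and breaking bonds in the imaginary mode, C8-H8 makes up 57%, and of the stretching of the four forming and breaking bonds in the imaginary mode, N4-H8 makes up 42%. Then come the heavy atoms of the ring. Of the stretching of the four forming and breaking bonds in the imaginary mode, C5-N1 makes up 1%, and of the stretching of the four forming and breaking bonds in the imaginary mode, N2-N1 makes up 0%. The new bond at C5 has a C5-N1 distance of 1.48 Å at the product end of the path and a C5-N1 distance of 1.63 Å at the transition state. The bond between the two nitrogens shows an N2-N1 distance of 1.42 Å at the reactant end of the path and an N2-N1 distance of 1.48 Å at the transition state.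

How far has each bond come? For that you need one definition: by bond order is meant the Wiberg bond order in the IAO basis, at B3LYP-D3(BJ)/def2-SVP. C5-N1 has covered 77% of the way to its product bond order at the transition state. N4-H8 has covered 60% of the way to its product bond order, and C8-H8 has covered 61% of the way to its product bond order. N2-N1 has covered 9% of the way to its product bond order. The remaining two bonds of the ring show a bond order of 1.19 for C5-N4 and a bond order of 1.02 for C8-N2. And the sequence? Along the path C5-N1 changes before N2-N1, and along the path C8-H8 changes before N2-N1. Along the path C8-H8 and N4-H8 change together. How many stages are there? The path has a single stage. On average the four forming and breaking bonds stand at 52% of their change in bond order at the transition state, and the structure has a synchronicity of 0.72 at the transition state. The blind forecast that the transition state would be central holds: the transition state is central.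

Now for the energy. Barriers are counted from the complex of the two partners; unless something else is named they are given in electronic energy, in the gas phase, at M06-2X/def2-TZVP//B3LYP-D3(BJ)/def2-SVP. Which frontier orbitals lie closest? Partner B offers the HOMO of partner B at -6.2 eV at B3LYP-D3(BJ)/def2-SVP, and partner A offers the LUMO of partner A at 0.0 eV at B3LYP-D3(BJ)/def2-SVP. The gap from the HOMO of partner B to the LUMO of partner A at B3LYP-D3(BJ)/def2-SVP, 6.2 eV, is smaller than the gap from the HOMO of partner A to the LUMO of partner B at B3LYP-D3(BJ)/def2-SVP, 8.5 eV. What does it cost to bring the two partners into their shapes at the saddle point? The electronic distortion energy of partner B at B3LYP-D3(BJ)/def2-SVP in the gas phase, 52.1 kcal/mol, is larger than that of partner A, 27.1 kcal/mol. Against that cost stands an electronic interaction energy of -23.2 kcal/mol between the two distorted partners at the transition state at B3LYP-D3(BJ)/def2-SVP in the gas phase. Between the two ends of the path lies a reaction energy in electronic energy between the minima at the two ends of the path at M06-2X/def2-TZVP//B3LYP-D3(BJ)/def2-SVP in the gas phase that comes to -19.9 kcal/mol.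

And how high is the climb itself? With the saddle point and the minima on both sides kept as optimised at B3LYP-D3(BJ)/def2-SVP, the barrier in electronic energy above the complex of the two partners in the gas phase comes to 62.5 kcal/mol at B3LYP-D3(BJ)/def2-SVP, 65.1 kcal/mol at ωB97M-V/def2-TZVP and 64.1 kcal/mol at M06-2X/def2-TZVP. The blind forecast of 38.0 kcal/mol for the barrier in electronic energy above the complex of the two partners at M06-2X/def2-TZVP//B3LYP-D3(BJ)/def2-SVP in the gas phase came out 26.1 kcal/mol too low.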